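How close does a forecast made from the bare structures come to the barrier and the transition state of this step?

Begin with what the forecaster could see, and what not. In front of it lay the reaction as drawn, `CC[C:4](C)=[N+:8]=[N-:2].CCCC[C:7]#[CH:6]>>CCCC[C:7]1=[CH:6][N:2]=[N:8][C@@:4]1(C)CC`, along with the bonds that change, the level and the medium. Energies, lengths and bond orders stayed hidden from it. Now read the structures the way it could. As drawn, from left to right, this step is a 1,3-dipolar cycloaddition of a diazo compound to an alkyne. Partner A is `CC[C:4](C)=[N+:8]=[N-:2]`, which bears N2, C4 and N8, and partner B is `[CH:6]#[C:7]CCCC`, which bears C6 and C7. In partner A the chain of atoms runs from C4 through N8 to N2, and C4 carries a methyl group and an ethyl group. In partner B the triple bond joins C7 to C6, with a butyl group on C7 and a hydrogen on C6. The product joins C4 to C7 and N2 to C6. The ring drawn there has five atoms. In that ring C4 has four single bonds, C7 and C6 share a double bond, and N2 and N8 share a double bond.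

The forecaster reasoned that the two alkyl groups on C4 would push electron density into partner A. It reasoned that this would make C4 the nucleophilic end. The forecaster expected C4-C7 to be the shorter of the two forming bonds at the transition state. It reasoned that the groups on C4 and the butyl group on C7 would keep that bond from getting very short. N2-C6, reaching the hydrogen-bearing C6, should be a bit longer. The forecaster judged that an unactivated alkyne and a dialkyl diazo compound would have no strong polarity match. It expected a barrier somewhat above that of the simplest parent case, and it thought the alkyl groups would add to that barrier. The forecaster concluded that the transition state would be early because the reaction should be strongly exothermic and the forming bonds should still be long.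

Now to the calculation, beginning with the height of the climb. Throughout, energies are given in electronic energy at ωB97M-V/def2-TZVP//B3LYP-D3(BJ)/def2-SVP in the gas phase and a barrier is counted from the separated molecules, unless something else is named. The climb from the two partners to the transition state comes out as a barrier of 14.3 kcal/mol in electronic energy above the separated molecules at ωB97M-V/def2-TZVP//B3LYP-D3(BJ)/def2-SVP in the gas phase. The blind forecast of 18.0 kcal/mol for the barrier in electronic energy above the separated molecules at ωB97M-V/def2-TZVP//B3LYP-D3(BJ)/def2-SVP in the gas phase turned out 3.7 kcal/mol too high. The whole step carries a reaction energy that comes to -60.5 kcal/mol in electronic energy between the separate, relaxed molecules of the two sides at ωB97M-V/def2-TZVP//B3LYP-D3(BJ)/def2-SVP in the gas phase.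

Next come the frontier orbitals of the two partners. Partner A has the HOMO of partner A at -5.4 eV at B3LYP-D3(BJ)/def2-SVP and the LUMO of partner A at -1.0 eV at B3LYP-D3(BJ)/def2-SVP. Partner B has the HOMO of partner B at -7.3 eV at B3LYP-D3(BJ)/def2-SVP and the LUMO of partner B at 1.1 eV at B3LYP-D3(BJ)/def2-SVP. The gap from the HOMO of partner A to the LUMO of partner B at B3LYP-D3(BJ)/def2-SVP, 6.5 eV, is larger than the gap from the HOMO of partner B to the LUMO of partner A at B3LYP-D3(BJ)/def2-SVP, 6.2 eV.

Then the geometry of the two new bonds, one end of partner A at a time. At the carbon end, the calculation has C4-C7 at 1.51 Å at the product end of the path and C4-C7 at 2.31 Å at the transition state. The forecast of 2.25 Å for C4-C7 turned out 0.06 Å too short, which counts as a hit. At the nitrogen end, the optimised structure has N2-C6 at 1.43 Å at the product end of the path and N2-C6 at 2.28 Å at the transition state. The forecast of 2.38 Å for N2-C6 turned out 0.10 Å too long, which counts as a hit.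

That leaves the question of where on the path the transition state stands, and for this we need bond orders. Here, charges are IAO charges and bond orders are Wiberg bond orders in the IAO basis, at B3LYP-D3(BJ)/def2-SVP. Along the path the bonds change in one stage. Inside the partners the computed structure has C4-N8 with a bond order of 1.28 at the transition state, C7-C6 with a bond order of 2.57 and N8-N2 with a bond order of 2.27. Between the partners, the bond order of C4-C7 at the transition state, 0.27, and that of N2-C6, 0.27, are about the same. Measured against the product, C4-C7 has covered 28% of the way to its product bond order at the transition state, and N2-C6 has covered 24% of the way to its product bond order. The two forming bonds have made 26% of their change in bond order on average. The blind forecast that the transition state would be early holds: the transition state is early.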